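`C[C:7]1=[CH:11][CH2:1][C:4](c2ccc(C(F)(F)F)cc2)=[CH:8][CH2:3]1`

The bonds to settle are H1-H3, H1-C1 and C3-H3, in this reaction: `C[C:7]1=[CH:11][CH2:1][C:4](c2ccc(C(F)(F)F)cc2)=[CH:8][CH2:3]1>>C[c:7]1[cH:11][cH:1][c:4](-c2ccc(C(F)(F)F)cc2)[cH:8][cH:3]1.[H][H]`.

The step drawn here, read from left to right, is a loss of dihydrogen from a cyclohexa-1,4-diene to an arene.

What is the reactant? The molecule `C[C:7]1=[CH:11][CH2:1][C:4](c2ccc(C(F)(F)F)cc2)=[CH:8][CH2:3]1` has a six-membered carbon ring, and its ring atoms run C7, C11, C1, C4, C8, C3 and back to C7. Two ring bonds are drawn double, C11-C7 and C8-C4. The other two ring positions, C1 and C3, are methylene carbons that stand opposite each other. C1 is joined to C11 and C4, and C3 is joined to C7 and C8.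

What stands on the ring at the reacting atoms and beside them? C1 bears H1 and a second hydrogen, and C3 bears H3 and a second hydrogen. C11 and C8 each bear one hydrogen. C7 bears a methyl group. C4 bears a phenyl ring, and that ring carries a trifluoromethyl group opposite its bond to C4. Both substituents stand on carbons of the double bonds, and neither stands on C1 or C3.

Which bonds to hydrogen change? Two bonds break, H1-C1 and C3-H3. One bond forms, H1-H3, and it joins the two hydrogens from opposite sides of the ring into the second product, `[H][H]`.

What happens to the ring bonds? C1-C11, C1-C4, C7-C3 and C3-C8 each gain double-bond character. The two ring bonds drawn double in the reactant lose double-bond character. No carbon-carbon bond forms or breaks, and the ring keeps its six atoms.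

What is new in the product? In `C[c:7]1[cH:11][cH:1][c:4](-c2ccc(C(F)(F)F)cc2)[cH:8][cH:3]1` the six atoms form an arene ring, and C1 and C3 each bear a single hydrogen.

In this class one molecule passes through the saddle point; level, geometries and harmonic frequencies: B3LYP-D3(BJ)/def2-SVP; an ideal gas, 298.15 K, 1 atm; barriers count from the reactant at its lowest located minimum.

The Gibbs free energy of activation is the electronic barrier plus the changes in zero-point energy and thermal enthalpy, plus the entropy term, which is minus the temperature times the change in entropy.

46.3 kcal/mol in electronic energy, 42.3 kcal/mol in free energy: a correction of -4.0 kcal/mol.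

In the 74 reactions counted for this class the median correction is -4.0 kcal/mol, four in five from -4.3 kcal/mol to -3.5 kcal/mol; here it lies inside that range.

A margin of 0.5 kcal/mol around the electronic barrier less 4.0 kcal/mol took in at least four in five of these reactions: keep it for a further reaction.

46.3 kcal/mol less 4.0 kcal/mol leaves 42.3 kcal/mol; computed: 42.3 kcal/mol; the gap, 0.0 kcal/mol, lies inside the margin.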